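Question: how high is the barrier for the ring closure between `C#[N+][NH-]` and `C#C[Si](C)(C)C`, and from where is it counted?

As drawn, the dipole `[CH:7]#[N+:1][NH-:2]` carries one hydrogen on C7 and one on N2, with N1 between them bearing the formal positive charge and N2 the negative one. In the alkyne `C[Si](C)(C)[C:9]#[CH:6]` the trimethylsilyl group sits on C9, while C6 bears a hydrogen. C7-C9 forms and N2-C6 forms, so a ring of five atoms closes, giving `C[Si](C)(C)[c:9]1[cH:7][n:1][nH:2][cH:6]1` with the silyl group on C9.

The forecaster reasoned that the dipole is reactive and that the alkyne would offer little resistance. It reasoned that silicon should polarise the triple bond so that C9 would meet C7 and C6 would meet N2 in the natural sense of the dipole. A low barrier was therefore expected. For the reaction energy the forecaster argued that two pi bonds would be traded for two sigma bonds, that an unstable dipole would vanish and that a stabilised ring would appear. A very large release of energy was expected.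

For the energies, the level is ωB97M-V/def2-TZVP//B3LYP-D3(BJ)/def2-SVP in the gas phase and the energies are given in electronic energy, unless something else is named; a barrier is counted from the separated molecules. The saddle point lies at a barrier of 7.7 kcal/mol in electronic energy above the separated molecules at ωB97M-V/def2-TZVP//B3LYP-D3(BJ)/def2-SVP in the gas phase. The blind forecast of 9.0 kcal/mol for the barrier in electronic energy above the separated molecules at ωB97M-V/def2-TZVP//B3LYP-D3(BJ)/def2-SVP in the gas phase lies 1.3 kcal/mol over the calculated value and counts as a hit. Across the whole step the calculation finds a -105.2 kcal/mol reaction energy in electronic energy between the separate, relaxed molecules of the two sides at ωB97M-V/def2-TZVP//B3LYP-D3(BJ)/def2-SVP in the gas phase. On that quantity, the blind forecast of -83.0 kcal/mol for the reaction energy in electronic energy between the separate, relaxed molecules of the two sides at ωB97M-V/def2-TZVP//B3LYP-D3(BJ)/def2-SVP in the gas phase lies 22.2 kcal/mol over the calculated value.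

Now the starting point of the count. The two partners form a complex on the way to the saddle point, and the same saddle point then stands at a barrier of 12.4 kcal/mol in electronic energy above the complex of the two partners at ωB97M-V/def2-TZVP//B3LYP-D3(BJ)/def2-SVP in the gas phase. At the level of the geometry, counted from the complex of the two partners the barrier in electronic energy at B3LYP-D3(BJ)/def2-SVP in the gas phase is 7.3 kcal/mol higher than counted from the separated molecules. The depth of the complex is no sharp number here: in a double-zeta basis close partners borrow each other's basis functions, and that lowers both the complex and the transition state by a few kcal/mol against the separated molecules.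

Next the level of theory, on unchanged geometries: the barrier in electronic energy above the separated molecules in the gas phase, always with the saddle point and the minima on both sides as optimised at B3LYP-D3(BJ)/def2-SVP, comes to 4.6 kcal/mol at B3LYP-D3(BJ)/def2-SVP, 3.6 kcal/mol at B3LYP-D3(BJ)/6-31G(d), 7.4 kcal/mol at ωB97X-D/def2-SVP, 9.6 kcal/mol at ωB97X-D/def2-TZVP and 7.7 kcal/mol at ωB97M-V/def2-TZVP. Set against the geometry's own level, in electronic energy in the gas phase, the change from B3LYP-D3(BJ)/def2-SVP to ωB97X-D/def2-SVP//B3LYP-D3(BJ)/def2-SVP raises the barrier, counted from the separated molecules, by 2.8 kcal/mol. With the other basis, in electronic energy in the gas phase, the change from B3LYP-D3(BJ)/def2-SVP to ωB97X-D/def2-TZVP//B3LYP-D3(BJ)/def2-SVP raises the barrier, counted from the separated molecules, by 5.0 kcal/mol.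

The media come at the end. For acetonitrile, going from the gas phase to a conductor-like polarizable continuum model of acetonitrile at B3LYP-D3(BJ)/def2-SVP, in electronic energy, raises the barrier, counted from the separated molecules, by 2.2 kcal/mol, while going from the gas phase to the SMD (solvation model based on density) continuum model of acetonitrile at B3LYP-D3(BJ)/def2-SVP, in electronic energy, moves the barrier, counted from the separated molecules, by 0.8 kcal/mol, which counts as about the same. For toluene, going from the gas phase to a conductor-like polarizable continuum model of toluene at B3LYP-D3(BJ)/def2-SVP, in electronic energy, raises the barrier, counted from the separated molecules, by 1.3 kcal/mol, and going from the gas phase to the SMD (solvation model based on density) continuum model of toluene at B3LYP-D3(BJ)/def2-SVP, in electronic energy, moves the barrier, counted from the separated molecules, by 0.2 kcal/mol, which counts as about the same.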